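`C[B:1](C)[CH2:5][C:2](c1ccncc1)=[O:6]`

B1-O6 has to form and B1-C5 has to break, and here is the step as drawn, for later me: `C[B:1](C)[CH2:5][C:2](c1ccncc1)=[O:6]>>C[B:1](C)[O:6][C:2](c1ccncc1)=[CH2:5]`.

Reading the left side: B1 carries two methyl groups and is bonded to C5, a methylene carbon. C5 is bonded to C2, and C2 carries O6 as a carbonyl oxygen plus a pyridine ring. So the chain to keep in mind is B1, C5, C2, O6, four atoms in a row. Reading the right side: B1 still carries both methyl groups, but its third bond goes to O6. O6 is bonded to C2, and C5 is now a methylene end, double-bonded to C2. The drawing also asks for two changes of bond type: C2-O6 drops to a single bond and C5-C2 rises to a double bond. The ring is six-membered, with its nitrogen opposite the carbon that is bonded to the chain, and as drawn nothing in it changes. The methyl groups likewise stay as they are.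

The step drawn here, read from left to right, is a 1,3-shift of boron from carbon to oxygen in an alpha-boryl ketone.

The atoms to watch from here on are B1, C5, C2 and O6. Next, a note on conventions. For everything in these notes, barriers are counted from the minimum at the reactant end of the path; unless something else is named they are given in electronic energy, in the gas phase, at B3LYP-D3(BJ)/def2-SVP. Also, bond orders are Wiberg bond orders in the IAO basis.

I follow the path from the reactant end, and the two distances to keep an eye on are B1-O6 and B1-C5. At 1% of the stretch of the path in which the bonds change the electronic energy at B3LYP-D3(BJ)/def2-SVP in the gas phase is 2.6 kcal/mol above the minimum at the reactant end of the path, with B1-O6 at 2.30 Å (bond order 0.14), B1-C5 at 1.62 Å (0.92).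

Where does the transition state lie? The transition state comes at 42% of the stretch of the path in which the bonds change. How high is it? The calculation gives a barrier of 8.7 kcal/mol in electronic energy above the minimum at the reactant end of the path at B3LYP-D3(BJ)/def2-SVP in the gas phase. Beside it sits a barrier of 7.7 kcal/mol in electronic energy above the minimum at the reactant end of the path at ωB97M-V/def2-TZVP//B3LYP-D3(BJ)/def2-SVP in the gas phase.

How far have B1-O6 and B1-C5 changed at that point? The two forming and breaking bonds have made 50% of their change in bond order at the transition state, on average: by that measure (under 40% early, over 60% late) it is central; where it lies on the way, in per cent of the stretch, is another measure. And what do the distances and bond orders of B1-O6 and B1-C5 come to at the transition state? At 42% of the stretch of the path in which the bonds change the electronic energy at B3LYP-D3(BJ)/def2-SVP in the gas phase is 8.7 kcal/mol above the minimum at the reactant end of the path, with B1-O6 at 1.58 Å (bond order 0.71), B1-C5 at 1.88 Å (0.56).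

Then B1 again, and its distances to O6 and C5. At 99% of that stretch the energy is -12.0 kcal/mol, with B1-O6 at 1.40 Å (bond order 1.07), B1-C5 at 2.84 Å (0.02). At 99% of that stretch the path is not yet at its end: the energy there lies 7.4 kcal/mol above the minimum at the product end of the path. The step comes with a reaction energy in electronic energy between the minima at the two ends of the path at B3LYP-D3(BJ)/def2-SVP in the gas phase that comes to -19.4 kcal/mol.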